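I start with the ring of reacting atoms at the saddle point of `F[C:4]([CH:8]=[CH2:6])=[CH2:2].O=C[C:7](F)=[CH2:5]>>O=C[C@@:7]1(F)[CH2:6][CH:8]=[C:4](F)[CH2:2][CH2:5]1`: six atoms, running C2, C4, C8, C6, C7, C5 and back to C2.

The step drawn here, read from left to right, is a Diels-Alder reaction.

Now I read the partners. The diene `[CH2:6]=[CH:8][C:4](=[CH2:2])F` has C2 and C6 as its two ends, and C4 carries a fluorine. The dienophile `[CH2:5]=[C:7](F)C=O` has the double bond C7-C5, and C7 carries a fluorine and the formyl group. C6 bonds to C7. C2 bonds to C5. So two bonds form. C4-C2 drops to a single bond. C6-C8 drops to a single bond. C7-C5 drops to a single bond. C8-C4 rises to a double bond.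

The saddle point I work with is exo, with the formyl group as reference, and s-cis. It and the minima on both sides were optimised at B3LYP-D3(BJ)/def2-SVP. The other two levels, B3LYP/6-31G(d) and M06-2X/6-31G(d), are single points on those structures.

How high is the barrier at each of the three levels? What does the reaction energy come to at each? By how much does each barrier differ from the one at the geometry's own level?

The level is B3LYP-D3(BJ)/def2-SVP in the gas phase, the energies are given in electronic energy and a barrier is counted from the separated molecules, unless something else is named.

I begin with the barrier. The calculation gives an 11.2 kcal/mol barrier at B3LYP-D3(BJ)/def2-SVP in the gas phase, in electronic energy, above the separated molecules. The second level brings an 18.3 kcal/mol barrier at B3LYP/6-31G(d)//B3LYP-D3(BJ)/def2-SVP in the gas phase, in electronic energy, above the separated molecules. The third level brings a 14.7 kcal/mol barrier at M06-2X/6-31G(d)//B3LYP-D3(BJ)/def2-SVP in the gas phase, in electronic energy, above the separated molecules.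

Now the product `O=C[C@@:7]1(F)[CH2:6][CH:8]=[C:4](F)[CH2:2][CH2:5]1`. Its ring has six atoms, and C7 still carries the fluorine and the formyl group. I take the levels in the same order. I start with a reaction energy of -47.2 kcal/mol at B3LYP-D3(BJ)/def2-SVP in the gas phase, in electronic energy, between the separate, relaxed molecules of the two sides. Next comes a reaction energy of -40.5 kcal/mol at B3LYP/6-31G(d)//B3LYP-D3(BJ)/def2-SVP in the gas phase, in electronic energy, between the separate, relaxed molecules of the two sides. The third entry is a reaction energy of -53.2 kcal/mol at M06-2X/6-31G(d)//B3LYP-D3(BJ)/def2-SVP in the gas phase, in electronic energy, between the separate, relaxed molecules of the two sides.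

That leaves the shifts in the barrier, level by level. I take the second level: from B3LYP-D3(BJ)/def2-SVP to B3LYP/6-31G(d)//B3LYP-D3(BJ)/def2-SVP the barrier, counted from the separated molecules, rises by 7.1 kcal/mol; both barriers are in electronic energy in the gas phase. I take the third level: from B3LYP-D3(BJ)/def2-SVP to M06-2X/6-31G(d)//B3LYP-D3(BJ)/def2-SVP the barrier, counted from the separated molecules, rises by 3.5 kcal/mol; both barriers are in electronic energy in the gas phase.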